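`[H]/N=[C:3](\[CH:9]=[CH:7]/C)[N:2](C)O`

Student: How high is the barrier of this ring closure, and how does the number move when the level of theory changes?

Tutor: Begin with the ring in which the bonds change. At the saddle point the reacting atoms form a ring of four atoms: N2, C3, C9 and C7. The reactant is `[H]/N=[C:3](\[CH:9]=[CH:7]/C)[N:2](C)O`. In it, N2 carries a methyl group and a hydroxyl group and is bonded to C3. C3 in turn holds the imine nitrogen and is bonded to C9. C9 is doubly bonded to C7, and C7 carries a methyl group. The chain from N2 through C3 and C9 ends at C7, so joining its two ends closes a ring.

The product is `[H]/N=[C:3]1\[CH-:9][C@@H:7](C)[N@@+:2]1(C)O`. The bond N2-C7 forms. The bond C9-C7 drops to a single bond. As drawn, N2 now bears a positive formal charge, while C9 bears a negative formal charge. The whole change reads `[H]/N=[C:3](\[CH:9]=[CH:7]/C)[N:2](C)O>>[H]/N=[C:3]1\[CH-:9][C@@H:7](C)[N@@+:2]1(C)O`.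

Now to your question, which needs an energy and a convention for it. For everything that comes next, energies are given in electronic energy at B3LYP-D3(BJ)/def2-SVP in the gas phase, unless something else is named, and a barrier is counted from the minimum at the reactant end of the path. The saddle point and the minima on both sides of it were optimised at that level, and each of the other levels is a single point on those geometries.

What remains open? How high is the climb from the open chain to the saddle point? What does the product cost against the reactant? And which way does the barrier go when the functional and the basis set are exchanged?

For the climb, the calculation gives a barrier of 53.2 kcal/mol in electronic energy above the minimum at the reactant end of the path at B3LYP-D3(BJ)/def2-SVP in the gas phase. For the cost of the product it gives a reaction energy of 38.9 kcal/mol in electronic energy between the minima at the two ends of the path at B3LYP-D3(BJ)/def2-SVP in the gas phase.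

Take the nearest neighbour next, the same functional with its dispersion term removed. Here the calculation gives a barrier of 53.9 kcal/mol in electronic energy above the minimum at the reactant end of the path at B3LYP/def2-SVP//B3LYP-D3(BJ)/def2-SVP in the gas phase. On the role of that term, at B3LYP-D3(BJ)/def2-SVP, in electronic energy, the D3(BJ) dispersion term moves the barrier, counted from the minimum at the reactant end of the path, by 0.7 kcal/mol, which counts as about the same.

Then comes another functional with another basis set. The calculation finds that going from B3LYP-D3(BJ)/def2-SVP to M06-2X/def2-TZVP//B3LYP-D3(BJ)/def2-SVP, in electronic energy in the gas phase, raises the barrier, counted from the minimum at the reactant end of the path, by 1.2 kcal/mol. The product end of the path comes out there with a reaction energy of 36.1 kcal/mol in electronic energy between the minima at the two ends of the path at M06-2X/def2-TZVP//B3LYP-D3(BJ)/def2-SVP in the gas phase.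

The third functional uses that same basis set. According to the calculation, going from B3LYP-D3(BJ)/def2-SVP to ωB97M-V/def2-TZVP//B3LYP-D3(BJ)/def2-SVP, in electronic energy in the gas phase, moves the barrier, counted from the minimum at the reactant end of the path, by 0.1 kcal/mol, which counts as about the same. For the product it gives a reaction energy of 36.3 kcal/mol in electronic energy between the minima at the two ends of the path at ωB97M-V/def2-TZVP//B3LYP-D3(BJ)/def2-SVP in the gas phase.

To have the four barriers side by side: on the geometries optimised at B3LYP-D3(BJ)/def2-SVP, the saddle point's and those of the minima on both sides, the barrier in electronic energy above the minimum at the reactant end of the path in the gas phase comes to 53.9 kcal/mol at B3LYP/def2-SVP, 54.4 kcal/mol at M06-2X/def2-TZVP, 53.2 kcal/mol at ωB97M-V/def2-TZVP and 53.2 kcal/mol at B3LYP-D3(BJ)/def2-SVP.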